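`C/[C:9](=[N:6]\C1CC1)[N-:3][N+:1]#[C:7]c1ccc(F)cc1`

A methyl group sits on C9, a cyclopropyl group on N6 and a fluorophenyl group on C7. N3 carries the formal negative charge and N1 the formal positive charge, and these two nitrogens stand between C9 and C7. The reaction as drawn is `C/[C:9](=[N:6]\C1CC1)[N-:3][N+:1]#[C:7]c1ccc(F)cc1>>C[c:9]1[n:6](C2CC2)[c:7](-c2ccc(F)cc2)[n:1][n:3]1`.

As drawn, from left to right, this step is a ring closure of an N-imidoyl nitrile imine to a 4H-1,2,4-triazole.

What has to happen? Along the open chain on the left the atoms run C7, N1, N3, C9, N6, and the two ends of that chain meet. The new bond is C7-N6. The ring of the product has five atoms, and the drawing on the right shows no formal charges. On the left, C7-N1 is drawn as a triple bond, C9-N6 as a double bond and N3-C9 as a single bond. On the right, each of these stands in the ring.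

How high is the climb to that ring closure? Energies need a convention, and here energies are given in electronic energy at ωB97M-V/def2-TZVP//B3LYP-D3(BJ)/def2-SVP in the gas phase and a barrier is counted from the reactant at its lowest located minimum, unless something else is named. Closing C7-N6 in `C/C(=N\C1CC1)[N-][N+]#Cc1ccc(F)cc1` takes a barrier that comes to 4.2 kcal/mol above the reactant at its lowest located minimum, in electronic energy at ωB97M-V/def2-TZVP//B3LYP-D3(BJ)/def2-SVP in the gas phase.

Does the starting point of the count change that number? This step has one reacting molecule and no partner to separate from, and the path has a minimum of its own at its reactant end. Counted on those terms, the step has a barrier that comes to 4.2 kcal/mol above the minimum at the reactant end of the path, in electronic energy at ωB97M-V/def2-TZVP//B3LYP-D3(BJ)/def2-SVP in the gas phase.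

What becomes of the barrier when the geometries stay and the level of theory changes? On the geometries optimised at B3LYP-D3(BJ)/def2-SVP, the saddle point's and those of the minima on both sides, the barrier in electronic energy above the reactant at its lowest located minimum in the gas phase comes to 5.1 kcal/mol at B3LYP-D3(BJ)/def2-SVP, 6.1 kcal/mol at M06-2X/6-311+G(d,p), 5.2 kcal/mol at PBE0-D3(BJ)/def2-TZVP, 4.4 kcal/mol at ωB97X-D/6-311+G(d,p) and 4.2 kcal/mol at ωB97M-V/def2-TZVP.

How large is each shift against the level of the geometries? For one of the hybrid functionals, going from B3LYP-D3(BJ)/def2-SVP to PBE0-D3(BJ)/def2-TZVP//B3LYP-D3(BJ)/def2-SVP, in electronic energy in the gas phase, moves the barrier, counted from the reactant at its lowest located minimum, by 0.1 kcal/mol: the two values count as about the same. For the range-separated one with the triple-zeta basis of Pople type, going from B3LYP-D3(BJ)/def2-SVP to ωB97X-D/6-311+G(d,p)//B3LYP-D3(BJ)/def2-SVP, in electronic energy in the gas phase, moves the barrier, counted from the reactant at its lowest located minimum, by 0.7 kcal/mol: the two values count as about the same.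

Where does the step lead? The path ends at `Cc1nnc(-c2ccc(F)cc2)n1C1CC1`.

The step has a reaction energy that comes to -57.0 kcal/mol between the minima at the two ends of the path, in electronic energy at ωB97M-V/def2-TZVP//B3LYP-D3(BJ)/def2-SVP in the gas phase.

The path shows a reaction energy that comes to -47.2 kcal/mol between the minima at the two ends of the path, in electronic energy at B3LYP-D3(BJ)/def2-SVP in the gas phase.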